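`c1ccc([C:7]#[N+:8][S-:6])cc1.Fc1ccc([C:1]#[CH:4])cc1`

In the first reactant a phenyl group sits on C7, C7 is bonded to N8, and N8 carries S6 at the end of the chain. In the second reactant a fluorophenyl group sits on C1 of the triple bond, and the other alkyne carbon, C4, bears a hydrogen. As drawn, the reaction is `c1ccc([C:7]#[N+:8][S-:6])cc1.Fc1ccc([C:1]#[CH:4])cc1>>Fc1ccc(-[c:1]2[c:7](-c3ccccc3)[n:8][s:6][cH:4]2)cc1`. As drawn, from left to right, this step is a 1,3-dipolar cycloaddition of a nitrile sulfide to an alkyne. Two bonds form, C7-C1 and S6-C4.

The forecaster judged the dipole to be high in energy and weakly held. The forecaster reasoned that the nitrogen-sulfur bond was fragile. The distortion on the way to the saddle point should be small, and the frontier orbital gap to the alkyne should be moderate. A low barrier would be the result. For the whole step the forecaster reasoned that two pi bonds were traded for two sigma bonds. A weak dipole would be consumed, and an aromatic heterocycle would be created. The reaction energy should be large and negative.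

Unless something else is named, an energy here is an electronic energy at ωB97M-V/def2-TZVP on geometries from B3LYP-D3(BJ)/def2-SVP in the gas phase and a barrier is counted from the separated molecules. The climb to the saddle point comes out as a barrier of 9.7 kcal/mol in electronic energy above the separated molecules at ωB97M-V/def2-TZVP//B3LYP-D3(BJ)/def2-SVP in the gas phase. The blind forecast of 11.0 kcal/mol for the barrier in electronic energy above the separated molecules at ωB97M-V/def2-TZVP//B3LYP-D3(BJ)/def2-SVP in the gas phase turned out 1.3 kcal/mol too high, which counts as a hit.

The same saddle point carries other numbers once the kind of energy changes. Zero-point energy comes first, with a barrier of 10.1 kcal/mol in electronic energy with zero-point energy above the separated molecules at ωB97M-V/def2-TZVP//B3LYP-D3(BJ)/def2-SVP in the gas phase. Going from electronic energy to electronic energy with zero-point energy at B3LYP-D3(BJ)/def2-SVP in the gas phase moves the barrier, counted from the separated molecules, by 0.4 kcal/mol: the two values count as about the same. Enthalpy is the next kind, with a barrier of 9.9 kcal/mol in enthalpy above the separated molecules at ωB97M-V/def2-TZVP//B3LYP-D3(BJ)/def2-SVP in the gas phase. Going from electronic energy to enthalpy at B3LYP-D3(BJ)/def2-SVP in the gas phase moves the barrier, counted from the separated molecules, by 0.2 kcal/mol: the two values count as about the same. Free energy then enters, with a barrier of 22.4 kcal/mol in free energy (harmonic, 1 atm) above the separated molecules at ωB97M-V/def2-TZVP//B3LYP-D3(BJ)/def2-SVP in the gas phase. Going from electronic energy to free energy (harmonic, 1 atm) at B3LYP-D3(BJ)/def2-SVP in the gas phase raises the barrier, counted from the separated molecules, by 12.7 kcal/mol. The treatment of the low modes gives a barrier of 23.5 kcal/mol in free energy (low modes after Grimme, 1 atm) above the separated molecules at ωB97M-V/def2-TZVP//B3LYP-D3(BJ)/def2-SVP in the gas phase.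

The standard state for a free energy of dissolved molecules is unit molar concentration of each species, in place of a fixed pressure. On this standard state the calculation has a barrier of 20.5 kcal/mol in free energy (harmonic, 1 M) above the separated molecules at ωB97M-V/def2-TZVP//B3LYP-D3(BJ)/def2-SVP in the gas phase. Going from electronic energy to free energy (harmonic, 1 M) at B3LYP-D3(BJ)/def2-SVP in the gas phase raises the barrier, counted from the separated molecules, by 10.8 kcal/mol. The low-mode treatment on this standard state comes to a barrier of 21.7 kcal/mol in free energy (low modes after Grimme, 1 M) above the separated molecules at ωB97M-V/def2-TZVP//B3LYP-D3(BJ)/def2-SVP in the gas phase.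

The structures can stay in place while the level of theory changes. Keeping the structures of the saddle point and of the minima on both sides as B3LYP-D3(BJ)/def2-SVP gave them, the barrier in electronic energy above the separated molecules in the gas phase is 6.1 kcal/mol at B3LYP-D3(BJ)/def2-SVP, 19.5 kcal/mol at B3LYP/6-31G(d), 10.3 kcal/mol at M06-2X/6-311+G(d,p), 12.1 kcal/mol at ωB97X-D/def2-TZVP and 9.7 kcal/mol at ωB97M-V/def2-TZVP. Three of these values can also be set against the level of the geometries. From B3LYP-D3(BJ)/def2-SVP to B3LYP/6-31G(d)//B3LYP-D3(BJ)/def2-SVP the barrier, counted from the separated molecules, rises by 13.4 kcal/mol; both barriers are in electronic energy in the gas phase. From B3LYP-D3(BJ)/def2-SVP to M06-2X/6-311+G(d,p)//B3LYP-D3(BJ)/def2-SVP the barrier, counted from the separated molecules, rises by 4.2 kcal/mol; both barriers are in electronic energy in the gas phase. From B3LYP-D3(BJ)/def2-SVP to ωB97X-D/def2-TZVP//B3LYP-D3(BJ)/def2-SVP the barrier, counted from the separated molecules, rises by 6.0 kcal/mol; both barriers are in electronic energy in the gas phase.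

The last question is where the step leads, and the product is `Fc1ccc(-c2csnc2-c2ccccc2)cc1`. The path has a reaction energy of -77.0 kcal/mol in electronic energy between the minima at the two ends of the path at ωB97M-V/def2-TZVP//B3LYP-D3(BJ)/def2-SVP in the gas phase. The geometry level gives a reaction energy of -67.6 kcal/mol in electronic energy between the minima at the two ends of the path at B3LYP-D3(BJ)/def2-SVP in the gas phase. The separated species show a reaction energy of -84.9 kcal/mol in electronic energy between the separate, relaxed molecules of the two sides at ωB97M-V/def2-TZVP//B3LYP-D3(BJ)/def2-SVP in the gas phase. The blind forecast of -72.0 kcal/mol for the reaction energy in electronic energy between the separate, relaxed molecules of the two sides at ωB97M-V/def2-TZVP//B3LYP-D3(BJ)/def2-SVP in the gas phase turned out 12.9 kcal/mol too high.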